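`CC(C)/[CH:6]=[S+:1]/[O-:3].FC(F)(F)[C:5]#[CH:4]>>CC(C)[C@H:6]1[S:1][O:3][C:5](C(F)(F)F)=[CH:4]1`

`N#CC/[CH:6]=[S+:1]/[O-:3].FC(F)(F)[C:5]#[CH:4]>>N#CC[C@H:6]1[S:1][O:3][C:5](C(F)(F)F)=[CH:4]1`

The two reactions shown share their class: either one, taken from left to right as drawn, is a 1,3-dipolar cycloaddition of a sulfine (a thiocarbonyl oxide) to an alkyne.

Same in both: the left-hand side holds one alkyne, with the trifluoromethyl group on C5 and hydrogen on C4, plus a sulfine whose unit runs C6, S1, O3, with a positive charge drawn on S1 and a negative one on O3. Two molecules stand on the left-hand side of each reaction, and one stands on the right-hand side: a ring of five atoms running C6, S1, O3, C5, C4. The right-hand side has two bonds that the left-hand side lacks, C6-C4 and O3-C5. C6-S1 drops to a single bond, C4-C5 is triple on the left-hand side and double on the right-hand side, and the drawn charges on S1 and O3 are gone. The isopropyl member carries an isopropyl group on C6, joined through its central carbon. The cyanomethyl member carries a cyanomethyl group there, joined through its methylene carbon, with the cyano group one carbon away from C6. That group is the one change between the members, and it sits directly on an atom whose bonds change: on the left-hand side on the sulfine carbon, on the right-hand side on the ring carbon bonded to S1 and C4.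

Two reaction energies within 1.0 kcal/mol of each other are too close to call; otherwise the more negative one is named as the lower; the reaction energies compared are electronic ones, from the single level B3LYP-D3(BJ)/def2-SVP; structures are not part of the comparison: reactants and products are the gas-phase ones in both media; a reaction energy is, for both members, the difference between the separate, relaxed molecules of the two sides, left-hand side subtracted from right-hand side.

The isopropyl member has a reaction energy of -70.5 kcal/mol in the gas phase, the cyanomethyl member one of -71.7 kcal/mol; the cyanomethyl member's reaction energy is the lower of the two, by 1.2 kcal/mol.

The reaction energies in a conductor-like polarizable continuum model of toluene are -68.0 kcal/mol (the isopropyl member) and -69.3 kcal/mol (the cyanomethyl member); the cyanomethyl member's reaction energy is the lower of the two, by 1.3 kcal/mol.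

The difference, the cyanomethyl member's reaction energy less the isopropyl member's, is itself a reaction energy: that of a formal exchange, the cyanomethyl member's reaction run forwards and the isopropyl member's run backwards.

The isopropyl member's reaction energy shifts by +2.5 kcal/mol between the gas phase and the conductor-like model of toluene; the cyanomethyl member's shifts by +2.4 kcal/mol; that takes the difference from -1.2 kcal/mol to -1.3 kcal/mol: a change of 0.1 kcal/mol.

From 461 reactions of this class 566 pairs were formed and counted: one reaction energy shifts by 2.5 kcal/mol and a pair's difference by 0.3 kcal/mol (median sizes); in eight pairs out of ten the difference changes by 0.5 kcal/mol at most; ranking is possible in the gas phase for 435 pairs: in the conductor-like model of toluene the ranking comes out the same in 422, opposite in none, too close to call in 13; this pair is part of that count.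

If a further pair from the class is to be judged, carry the difference in the gas phase over unchanged; eight times out of ten the difference in the conductor-like model of toluene lies within 0.5 kcal/mol of that; the ranking is kept in 422 of 435 ranked pairs; the 0.3 kcal/mol of a difference compares with 2.5 kcal/mol for a reaction energy on its own: at least double; what is measured is the change of medium, not the error of the continuum model.

Held against that rule, this pair's difference changes by 0.1 kcal/mol, within the rule's 0.5 kcal/mol; the ranking is the same both times: the cyanomethyl member lies lower in the gas phase and in the conductor-like model of toluene.

How often such an estimate holds was counted on some computed cases of the class; for further cases it may hold less often.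

Oxidised sulfur needs a larger basis than def2-SVP. The gas-phase reaction energies are better taken from ωB97M-V/def2-TZVP, which on the same geometries gives -57.6 kcal/mol for the isopropyl member and -59.4 kcal/mol for the cyanomethyl member.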